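Which bonds have to be made and broken in `c1ccc([N+:8](=[CH2:5])[O-:2])cc1.N#CC[CH:1]=[CH2:4]>>N#CC[C@H:1]1[O:2][N:8](c2ccccc2)[CH2:5][CH2:4]1`, and what sits at the reacting atoms? The step drawn here, read from left to right, is a 1,3-dipolar cycloaddition of a nitrone to an alkene. Two bonds form, and C5-C4 and O2-C1 are the new bonds on the product side. What is lost is one double bond in each reactant: C5-N8 drops to a single bond, and C4-C1 drops to a single bond. On the left, the nitrone is `[CH2:5]=[N+:8]([O-:2])c1ccccc1`. Its N8 bears the positive formal charge and a phenyl group, its O2 bears the negative formal charge, and its C5 is a methylene end. The alkene is `[CH2:4]=[CH:1]CC#N`, in which C4 is the terminal methylene and C1 carries the cyanomethyl group. The product `N#CC[C@@H:1]1[CH2:4][CH2:5][N:8](c2ccccc2)[O:2]1` is one neutral molecule with a saturated ring of five atoms: O2, N8, C5, C4 and C1. The formal charges on N8 and O2 are gone. C1 is a stereocentre, drawn as a single configuration. As drawn, the oxygen of the nitrone is bonded to the substituted alkene carbon, and the methylene end of the nitrone is bonded to the terminal alkene carbon. Both reaction energies are differences between the separate, relaxed molecules of the two sides, product side less reactant side; throughout this class two molecules become one; energies, geometries and harmonic frequencies alike come from B3LYP-D3(BJ)/def2-SVP, gas phase. A correction of +4.6 kcal/mol leads from this step's reaction energy of -39.2 kcal/mol in electronic energy to -34.6 kcal/mol with zero-point energy. The correction is a change in zero-point energy, the energy that every vibration keeps even at absolute zero: one molecule made from two has more vibrations than the two had together. Class aside, over 22,029 computed steps in which two molecules become one, none larger than 28 non-hydrogen atoms, the corrections centre on a median of +4.5 kcal/mol, with four in five between +3.4 kcal/mol and +5.6 kcal/mol; where no class is known, add 4.5 kcal/mol to the electronic reaction energy and keep a margin of 1.1 kcal/mol. That count is mostly of cycloadditions, though, and a whole class of any kind can lie outside its margin. In this class by itself 494 steps are counted: a median correction of +4.2 kcal/mol, with four in five from +3.6 kcal/mol to +4.7 kcal/mol; this step lies inside that range. To estimate the reaction energy with zero-point energy of a further step of this class, add 4.2 kcal/mol to its electronic reaction energy and allow 0.6 kcal/mol (how far that range reaches from its median); it is the correction's spread that the margin measures: how accurate the reaction energy is at this level is another matter. Here the rule by the count of molecules yields -34.7 kcal/mol and the calculation -34.6 kcal/mol: a gap of 0.1 kcal/mol, inside that rule's margin of 1.1 kcal/mol. By the class's rule the estimate is -39.2 kcal/mol plus 4.2 kcal/mol, or -35.0 kcal/mol: a gap of 0.4 kcal/mol to the computed -34.6 kcal/mol, inside that rule's margin of 0.6 kcal/mol; the nearer estimate is the coarser one.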